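`Cl[C:1]1=[CH:8]CC[CH:5]=[CH:9]1.O=[N+]([O-])[CH:6]=[CH2:4]`

Look at the ring of atoms in which the bonds change: C8, C1, C9 and C5 from one molecule, C4 and C6 from the other. At the saddle point these reacting atoms close a ring of six, and its shape is exo. Here is the whole step with its labels: `Cl[C:1]1=[CH:8]CC[CH:5]=[CH:9]1.O=[N+]([O-])[CH:6]=[CH2:4]>>O=[N+]([O-])[C@H:6]1[C@H:8]2CC[C@H:5]([CH:9]=[C:1]2Cl)[CH2:4]1`.

Who brings what? The diene `Cl[C:1]1=[CH:8]CC[CH:5]=[CH:9]1` has a chlorine atom on C1, and its two double bonds are C8-C1 and C9-C5, joined through C1-C9. The partner `[CH2:4]=[CH:6][N+](=O)[O-]` has the nitro group on C6 and a methylene end at C4. Read the product `O=[N+]([O-])[C@@H:6]1[CH2:4][C@H:5]2[CH:9]=[C:1](Cl)[C@@H:8]1CC2` and you can see what must happen. C8-C6 forms and C5-C4 forms. C8-C1 drops to a single bond, C9-C5 drops to a single bond, C6-C4 drops to a single bond, and C1-C9 rises to a double bond. The nitro-bearing carbon ends up next to C8, the neighbour of the chlorine-bearing carbon.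

Now the thing I want you to take home today. The saddle point and the minima on both sides were optimised at B3LYP-D3(BJ)/def2-SVP in the gas phase, and every other level was then applied to those structures as a single point. How high is the barrier at each level? How does the reaction energy come out? Before any energy, the convention: what follows is electronic energy at B3LYP-D3(BJ)/def2-SVP in the gas phase wherever nothing else is named, with each barrier counted from the separated molecules.

Start with the geometry's own level, where you find a barrier in electronic energy above the separated molecules at B3LYP-D3(BJ)/def2-SVP in the gas phase that comes to 8.4 kcal/mol. Next in line comes a barrier in electronic energy above the separated molecules at B3LYP/6-31G(d)//B3LYP-D3(BJ)/def2-SVP in the gas phase that comes to 19.1 kcal/mol. With the triple-zeta basis set the calculation finds a barrier in electronic energy above the separated molecules at B3LYP-D3(BJ)/def2-TZVP//B3LYP-D3(BJ)/def2-SVP in the gas phase that comes to 13.0 kcal/mol. Then you meet a barrier in electronic energy above the separated molecules at M06-2X/6-31G(d)//B3LYP-D3(BJ)/def2-SVP in the gas phase that comes to 11.3 kcal/mol. After that stands a barrier in electronic energy above the separated molecules at PBE0-D3(BJ)/def2-TZVP//B3LYP-D3(BJ)/def2-SVP in the gas phase that comes to 10.6 kcal/mol. The list of barriers closes with a barrier in electronic energy above the separated molecules at ωB97M-V/def2-TZVP//B3LYP-D3(BJ)/def2-SVP in the gas phase that comes to 16.6 kcal/mol.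

And the reaction energies? For the geometry's own level write down a reaction energy of -42.3 kcal/mol in electronic energy between the separate, relaxed molecules of the two sides at B3LYP-D3(BJ)/def2-SVP in the gas phase. Beside it put a reaction energy of -32.4 kcal/mol in electronic energy between the separate, relaxed molecules of the two sides at B3LYP/6-31G(d)//B3LYP-D3(BJ)/def2-SVP in the gas phase. The third entry is a reaction energy of -34.0 kcal/mol in electronic energy between the separate, relaxed molecules of the two sides at B3LYP-D3(BJ)/def2-TZVP//B3LYP-D3(BJ)/def2-SVP in the gas phase. Then note a reaction energy of -47.5 kcal/mol in electronic energy between the separate, relaxed molecules of the two sides at M06-2X/6-31G(d)//B3LYP-D3(BJ)/def2-SVP in the gas phase. The fifth entry is a reaction energy of -45.6 kcal/mol in electronic energy between the separate, relaxed molecules of the two sides at PBE0-D3(BJ)/def2-TZVP//B3LYP-D3(BJ)/def2-SVP in the gas phase. The sixth is a reaction energy of -43.3 kcal/mol in electronic energy between the separate, relaxed molecules of the two sides at ωB97M-V/def2-TZVP//B3LYP-D3(BJ)/def2-SVP in the gas phase.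

What are the shifts in the barrier, level by level, in the same order? Set against B3LYP-D3(BJ)/def2-SVP, B3LYP/6-31G(d)//B3LYP-D3(BJ)/def2-SVP raises the barrier, counted from the separated molecules, by 10.8 kcal/mol, both in electronic energy in the gas phase. Set against B3LYP-D3(BJ)/def2-SVP, B3LYP-D3(BJ)/def2-TZVP//B3LYP-D3(BJ)/def2-SVP raises the barrier, counted from the separated molecules, by 4.6 kcal/mol, both in electronic energy in the gas phase. Set against B3LYP-D3(BJ)/def2-SVP, M06-2X/6-31G(d)//B3LYP-D3(BJ)/def2-SVP raises the barrier, counted from the separated molecules, by 2.9 kcal/mol, both in electronic energy in the gas phase. Set against B3LYP-D3(BJ)/def2-SVP, PBE0-D3(BJ)/def2-TZVP//B3LYP-D3(BJ)/def2-SVP raises the barrier, counted from the separated molecules, by 2.3 kcal/mol, both in electronic energy in the gas phase. Set against B3LYP-D3(BJ)/def2-SVP, ωB97M-V/def2-TZVP//B3LYP-D3(BJ)/def2-SVP raises the barrier, counted from the separated molecules, by 8.2 kcal/mol, both in electronic energy in the gas phase.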